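Start with the alkyne, `CN(C)C(=O)C[C:5]#[CH:1]`: C1 carries one hydrogen, and C5 carries a methylene group that leads on to the carbonyl of the dimethylamide group. The other partner is `[CH2:7]=[N+:4]=[N-:6]`: C7 is a bare methylene end bonded to N4, and N6 is the terminal nitrogen. The whole step as drawn: `[CH2:7]=[N+:4]=[N-:6].CN(C)C(=O)C[C:5]#[CH:1]>>CN(C)C(=O)C[C:5]1=[CH:1][N:6]=[N:4][CH2:7]1`.

The step drawn here, read from left to right, is a 1,3-dipolar cycloaddition of a diazo compound to an alkyne.

Two bonds form, C7-C5 and N6-C1, and a ring of five atoms closes. C7-N4 drops to a single bond, and C5-C1, triple in the alkyne, is drawn double in the ring.

How hard should that be? The forecaster judged the alkyne only weakly activated. It reasoned that the carbonyl was one carbon removed and could not conjugate with the triple bond. It reasoned that the dipole would donate electrons to the alkyne, and that this alkyne would support that only moderately. From the structures one would expect a barrier like that of an ordinary terminal alkyne. The forecaster reasoned that trading a carbon-carbon pi bond and the cumulated pi system of the dipole for two new sigma bonds and a ring would be strongly favourable. It expected the product ring and its saturated C7 to temper that gain.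

Now the convention for these notes: unless the sentence names something else, read every energy as electronic energy at ωB97M-V/def2-TZVP on geometries from B3LYP-D3(BJ)/def2-SVP in the gas phase and every barrier as measured from the separated molecules.

Bare electronic energy comes first, and the calculation gives a barrier of 15.2 kcal/mol above the separated molecules, in electronic energy at ωB97M-V/def2-TZVP//B3LYP-D3(BJ)/def2-SVP in the gas phase. The blind forecast of 17.0 kcal/mol for the barrier in electronic energy above the separated molecules at ωB97M-V/def2-TZVP//B3LYP-D3(BJ)/def2-SVP in the gas phase proved 1.8 kcal/mol too high, which counts as a hit.

Next in line is a barrier of 17.0 kcal/mol above the separated molecules, in electronic energy with zero-point energy at ωB97M-V/def2-TZVP//B3LYP-D3(BJ)/def2-SVP in the gas phase. Enthalpy brings a barrier of 16.2 kcal/mol above the separated molecules, in enthalpy at ωB97M-V/def2-TZVP//B3LYP-D3(BJ)/def2-SVP in the gas phase.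

The free energy of activation is the difference in Gibbs free energy between the transition state and the reactants, the quantity that enters the rate constant.

The harmonic treatment gives a barrier of 28.3 kcal/mol above the separated molecules, in free energy (harmonic, 1 atm) at ωB97M-V/def2-TZVP//B3LYP-D3(BJ)/def2-SVP in the gas phase. Treating the low modes after Grimme gives a barrier of 28.9 kcal/mol above the separated molecules, in free energy (low modes after Grimme, 1 atm) at ωB97M-V/def2-TZVP//B3LYP-D3(BJ)/def2-SVP in the gas phase. Switching the standard state, the harmonic treatment has a barrier of 26.4 kcal/mol above the separated molecules, in free energy (harmonic, 1 M) at ωB97M-V/def2-TZVP//B3LYP-D3(BJ)/def2-SVP in the gas phase. The Grimme treatment then has a barrier of 27.0 kcal/mol above the separated molecules, in free energy (low modes after Grimme, 1 M) at ωB97M-V/def2-TZVP//B3LYP-D3(BJ)/def2-SVP in the gas phase.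

All of that counts from the separated molecules. The other zero is the complex, and there the calculation finds a barrier of 19.8 kcal/mol above the complex of the two partners, in electronic energy at ωB97M-V/def2-TZVP//B3LYP-D3(BJ)/def2-SVP in the gas phase. The free-energy counterpart is a barrier of 22.7 kcal/mol above the complex of the two partners, in free energy (harmonic, 1 atm) at ωB97M-V/def2-TZVP//B3LYP-D3(BJ)/def2-SVP in the gas phase.

One more entry on the distance between the two zeros.

Counted from the complex of the two partners the barrier in electronic energy at B3LYP-D3(BJ)/def2-SVP in the gas phase is 6.9 kcal/mol higher than counted from the separated molecules. Keep basis-set superposition in mind: with a double-zeta basis, partners that sit close use each other's basis functions, so the complex and the saddle point both come out a few kcal/mol too low relative to the separated molecules.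

Now to where the step leads.

The step has a reaction energy of -52.5 kcal/mol between the minima at the two ends of the path, in electronic energy at ωB97M-V/def2-TZVP//B3LYP-D3(BJ)/def2-SVP in the gas phase.

The same minima show a reaction energy of -48.5 kcal/mol between the minima at the two ends of the path, in electronic energy at B3LYP-D3(BJ)/def2-SVP in the gas phase.

The relaxed molecules show a reaction energy of -57.0 kcal/mol between the separate, relaxed molecules of the two sides, in electronic energy at ωB97M-V/def2-TZVP//B3LYP-D3(BJ)/def2-SVP in the gas phase.

The blind forecast of -42.0 kcal/mol for the reaction energy in electronic energy between the separate, relaxed molecules of the two sides at ωB97M-V/def2-TZVP//B3LYP-D3(BJ)/def2-SVP in the gas phase proved 15.0 kcal/mol too high.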